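`C[C:6]([CH3:5])=[CH:7][C-:9](C)[N+:4]#[C:2]c1cccc(C#N)c1`

I start with what is drawn. C2 is a carbon triply bonded to N4, and it carries a benzene ring with a cyano group in the meta position. N4 has a formal plus charge. Its other neighbour is C9, which has a formal minus charge. C9 holds a methyl group and C7. C7 has one hydrogen and a double bond to C6. C6 holds two methyl groups, and one of them is C5. That methyl carbon owns H5. The chain from C5 to C2 runs through C6, C7, C9 and N4. I write the step down.

`C[C:6]([CH3:5])=[CH:7][C-:9](C)[N+:4]#[C:2]c1cccc(C#N)c1>>C[C:6](=[CH2:5])/[CH:7]=[C:9](C)\[N:4]=[CH:2]\c1cccc(C#N)c1`

The step drawn here, read from left to right, is a [1,6] shift of hydrogen from a methyl group, cis to the dipole on the far carbon of the vinyl group, to the nitrile carbon of a C-vinyl nitrile ylide, giving a 2-azatriene.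

I read the changes off the two sides. H5-C5 breaks. H5-C2 forms. C5-C6 rises to a double bond. C6-C7 drops to a single bond. C7-C9 rises to a double bond. The triple bond at N4 is drawn double on the right. Both formal charges are gone on the right. C2 holds the former H5 and the ring there, and C5 is a methylene end. C9 keeps its methyl group, and C6 keeps the other methyl group. The ring and its cyano group are drawn alike on both sides.

Two things stay open for me: where the transition state lies and how high it is. I fix my terms now. The level is B3LYP-D3(BJ)/def2-SVP in the gas phase, the energies are given in electronic energy and a barrier is counted from the minimum at the reactant end of the path, unless something else is named. By bond order is meant the Wiberg bond order in the IAO basis.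

I watch H5, with C2 on one side and C5 on the other. At 22% of the stretch of the path in which the bonds change, the electronic energy at B3LYP-D3(BJ)/def2-SVP in the gas phase is 5.1 kcal/mol above the minimum at the reactant end of the path, with H5-C2 at 1.95 Å (bond order 0.08), H5-C5 at 1.12 Å (0.86).

I go on along the path. Where does the transition state lie? The transition state is reached at 63% of the stretch of the path in which the bonds change.

What do H5-C2 and H5-C5 show at that point? At 63% of the stretch of the path in which the bonds change, the electronic energy at B3LYP-D3(BJ)/def2-SVP in the gas phase is 9.8 kcal/mol above the minimum at the reactant end of the path, with H5-C2 at 1.43 Å (bond order 0.39), H5-C5 at 1.30 Å (0.54).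

How high is the barrier? In the calculation, the climb comes out as a 9.8 kcal/mol barrier at B3LYP-D3(BJ)/def2-SVP in the gas phase, in electronic energy, above the minimum at the reactant end of the path. Right beside it stands a 14.0 kcal/mol barrier at ωB97M-V/def2-TZVP//B3LYP-D3(BJ)/def2-SVP in the gas phase, in electronic energy, above the minimum at the reactant end of the path.

Is this transition state early or late? Early or late is judged here by the bond orders: on average the two forming and breaking bonds have come 42% of their way at the transition state (early under 40%, late over 60%), which makes it central; the place on the way, in per cent of the stretch, is a second measure. The path runs in one stage.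

I go on with H5, between C5 and C2. At 96% of the stretch of the path in which the bonds change, the electronic energy at B3LYP-D3(BJ)/def2-SVP in the gas phase is 5.1 kcal/mol below the minimum at the reactant end of the path, with H5-C2 at 1.10 Å (bond order 0.86), H5-C5 at 1.95 Å (0.05).

The path goes on beyond the point at 96% of that stretch: the energy there is still 14.7 kcal/mol above the minimum at the product end of the path. For the step as a whole, the calculation gives a reaction energy of -19.8 kcal/mol at B3LYP-D3(BJ)/def2-SVP in the gas phase, in electronic energy, between the minima at the two ends of the path.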